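In `FC(F)[C:8]#[N+:2][S-:6]` a difluoromethyl group sits on C8, N2 stands next to it with a formal positive charge, and S6 ends the chain with a formal negative charge. In `FC(F)(F)/[N:4]=[CH:3]/c1ccccc1` a trifluoromethyl group sits on N4, while C3 bears a phenyl group and one hydrogen. The step as drawn is `FC(F)[C:8]#[N+:2][S-:6].FC(F)(F)/[N:4]=[CH:3]/c1ccccc1>>FC(F)[C:8]1=[N:2][S:6][C@@H:3](c2ccccc2)[N:4]1C(F)(F)F`.

As drawn, from left to right, this step is a 1,3-dipolar cycloaddition of a nitrile sulfide to an imine.

C8-N4 forms, S6-C3 forms, C8-N2 drops to a double bond, and N4-C3 drops to a single bond. The product holds a five-membered ring.

How high is the barrier of this step, which kind of energy does the number belong to, and from where is it counted? Energies are given in electronic energy at ωB97M-V/def2-TZVP//B3LYP-D3(BJ)/def2-SVP in the gas phase, unless something else is named, and a barrier is counted from the separated molecules. The step has a barrier in electronic energy above the separated molecules at ωB97M-V/def2-TZVP//B3LYP-D3(BJ)/def2-SVP in the gas phase that comes to 2.1 kcal/mol.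

What does zero-point energy do to that figure? The step shows a barrier in electronic energy with zero-point energy above the separated molecules at ωB97M-V/def2-TZVP//B3LYP-D3(BJ)/def2-SVP in the gas phase that comes to 2.9 kcal/mol. Going from electronic energy to electronic energy with zero-point energy at B3LYP-D3(BJ)/def2-SVP in the gas phase moves the barrier, counted from the separated molecules, by 0.8 kcal/mol, which counts as about the same.

And enthalpy? Here the step comes out with a barrier in enthalpy above the separated molecules at ωB97M-V/def2-TZVP//B3LYP-D3(BJ)/def2-SVP in the gas phase that comes to 2.6 kcal/mol. Going from electronic energy to enthalpy at B3LYP-D3(BJ)/def2-SVP in the gas phase moves the barrier, counted from the separated molecules, by 0.5 kcal/mol, which counts as about the same.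

What happens on the way to free energy? The step now has a barrier in free energy (harmonic, 1 atm) above the separated molecules at ωB97M-V/def2-TZVP//B3LYP-D3(BJ)/def2-SVP in the gas phase that comes to 16.2 kcal/mol. Going from electronic energy to free energy (harmonic, 1 atm) at B3LYP-D3(BJ)/def2-SVP in the gas phase raises the barrier, counted from the separated molecules, by 14.1 kcal/mol.

Does the treatment of the low modes move the figure again? Next stands a barrier in free energy (low modes after Grimme, 1 atm) above the separated molecules at ωB97M-V/def2-TZVP//B3LYP-D3(BJ)/def2-SVP in the gas phase that comes to 17.2 kcal/mol. Going from electronic energy to free energy (low modes after Grimme, 1 atm) at B3LYP-D3(BJ)/def2-SVP in the gas phase raises the barrier, counted from the separated molecules, by 15.1 kcal/mol.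

The last term is the standard state. The standard state of a free energy for dissolved molecules is the fixed concentration at which every species is taken to stand. Which figures belong to that reference? One figure is a barrier in free energy (harmonic, 1 M) above the separated molecules at ωB97M-V/def2-TZVP//B3LYP-D3(BJ)/def2-SVP in the gas phase that comes to 14.3 kcal/mol. The second is a barrier in free energy (low modes after Grimme, 1 M) above the separated molecules at ωB97M-V/def2-TZVP//B3LYP-D3(BJ)/def2-SVP in the gas phase that comes to 15.3 kcal/mol.

Two partners offer two starting points: the separated molecules and the complex that they form, which is the minimum at the reactant end of the path. What does the count from the complex give? The calculation arrives at a barrier in electronic energy above the complex of the two partners at ωB97M-V/def2-TZVP//B3LYP-D3(BJ)/def2-SVP in the gas phase that comes to 11.8 kcal/mol. Beside it stands a barrier in free energy (low modes after Grimme, 1 M) above the complex of the two partners at ωB97M-V/def2-TZVP//B3LYP-D3(BJ)/def2-SVP in the gas phase that comes to 12.9 kcal/mol.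

How far apart do the two zeros lie? Counted from the complex of the two partners the barrier in electronic energy at B3LYP-D3(BJ)/def2-SVP in the gas phase is 12.8 kcal/mol higher than counted from the separated molecules. The depth of the complex is no sharp number here: in a double-zeta basis close partners borrow each other's basis functions, and that lowers both the complex and the transition state by a few kcal/mol against the separated molecules.

Where does the step lead?

The path has a -34.7 kcal/mol reaction energy in electronic energy between the minima at the two ends of the path at ωB97M-V/def2-TZVP//B3LYP-D3(BJ)/def2-SVP in the gas phase.

The path shows a -25.5 kcal/mol reaction energy in electronic energy between the minima at the two ends of the path at B3LYP-D3(BJ)/def2-SVP in the gas phase.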